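`C/[N+:3]([CH2-:2])=[CH:7]/C.CO[CH:8]=[CH2:6]`

Notes for later, one group swapped. Same in both reactions: the alkene partner `[CH2:6]=[CH:8]OC`, the methylene end C2 on N3, the methyl group on N3, and the two bonds that form, C7-C6 and C2-C8. Drawn for the methyl member: `C/[N+:3]([CH2-:2])=[CH:7]/C.CO[CH:8]=[CH2:6]>>CO[C@@H:8]1[CH2:2][N:3](C)[C@@H:7](C)[CH2:6]1`. C2 joins C8 and C7 joins C6, so a five-membered ring closes that holds N3.

The one difference sits on C7: the methyl group there becomes an acetyl group in `[CH2-:2]/[N+:3](C)=[CH:7]\[C:5](C)=O`, with C5 as its carbonyl carbon. C7 is one of the atoms that takes on a new bond, so the varied group stands directly on a reacting atom. What does the swap do to the barrier? What happens at each new bond, starting from the one at C7? And where does the step end?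

One convention for everything below: what follows is electronic energy at ωB97M-V/def2-TZVP on geometries from B3LYP-D3(BJ)/def2-SVP in the gas phase, with each barrier counted from the separated molecules, wherever nothing else is named. In the calculation, going from the acetyl member to the methyl member lowers the barrier in electronic energy above the separated molecules at ωB97M-V/def2-TZVP//B3LYP-D3(BJ)/def2-SVP in the gas phase by 4.7 kcal/mol, from 10.2 kcal/mol to 5.5 kcal/mol.

Now the transition states. The bond orders are of Wiberg's kind, in the IAO basis and the charges are IAO charges, at B3LYP-D3(BJ)/def2-SVP. The methyl member's is endo; the acetyl member's is endo and s-cis, with the carbonyl oxygen on the same side of its bond to C7 as the double bond C7-N3. The transition state is early in both members.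

Start at C7-C6, the new bond on the atom that carries the group. What charge does C7 carry? As computed, the charge on C7 at the transition state of the methyl member, -0.09 e, is more positive than that at the transition state of the acetyl member, -0.17 e. At the other end of that bond, the charge on C6 at the transition state of the acetyl member, -0.34 e, is more positive than that at the transition state of the methyl member, -0.37 e.

How do the two new bonds stand against each other? At the transition state of the methyl member, C7-C6 and C2-C8 are about equally far along. Across the pair, the two members are about the same in the mean share of their change in bond order that the two forming bonds have made and the charge on C8, all at the transition state. How evenly do the bonds change? The synchronicity at the transition state of the methyl member, 0.98, is larger than that at the transition state of the acetyl member, 0.83.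

Where does the step end? It ends in the ring as drawn, and the reaction energy in electronic energy between the separate, relaxed molecules of the two sides at ωB97M-V/def2-TZVP//B3LYP-D3(BJ)/def2-SVP in the gas phase for the methyl member, -68.1 kcal/mol, is lower than that for the acetyl member, -51.6 kcal/mol.

That leaves C2-C8, at the other end of the dipole from the varied group. Charge on C2 next: the charge on C2 at the transition state of the methyl member, -0.34 e, is more negative than that at the transition state of the acetyl member, -0.22 e.

Does the charge on C2 at the transition state go along with the barrier here?

In this pair the lower barrier in electronic energy above the separated molecules at ωB97M-V/def2-TZVP//B3LYP-D3(BJ)/def2-SVP in the gas phase goes with the more negative charge on C2 at the transition state.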